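Start with the groups around the sulfur in this drawing: `CN(C)C(=O)[C:10]1=[CH:2][CH:1]=[CH:4][CH2:5][S:9](=O)(=O)[CH2:6]1>>CN(C)C(=O)[C:10](/[CH:2]=[CH:1]\[CH:4]=[CH2:5])=[CH2:6].O=[S:9]=O`. As drawn, from left to right, this step is a cheletropic loss of sulfur dioxide from a 2,7-dihydrothiepine 1,1-dioxide to a hexa-1,3,5-triene whose middle double bond is cis along the chain. What sits on the reacting atoms? S9 carries two oxygens and stands in a seven-membered ring of six carbons and one sulfur, between two methylene carbons, C5 and C6. And what lies next to those two carbons? C6 is joined to C10, and C10 bears the dimethylamide group through its carbonyl carbon. C5 is joined to C4, which bears one hydrogen, as do C1 and C2. You can also read two ring double bonds, C10-C2 and C1-C4, with the single bond C1-C2 between them. Which bonds change? C5-S9 breaks and C6-S9 breaks, and S9 with its two oxygens ends up as sulfur dioxide. C4-C1 drops to a single bond, and C2-C10 drops to a single bond. C5-C4 rises to a double bond, C1-C2 rises to a double bond, and C10-C6 rises to a double bond. What is new in the product? The ring is gone, and C5 and C6 stand as the two methylene ends of an open chain. In this class one molecule passes through the saddle point; level, geometries and harmonic frequencies: B3LYP-D3(BJ)/def2-SVP; an ideal gas, 298.15 K, 1 atm; barriers count from the reactant at its lowest located minimum. A free energy of activation holds more than the electronic barrier: the changes in zero-point energy and thermal enthalpy, and the entropy change times minus the temperature. In electronic energy the barrier is 19.6 kcal/mol, in free energy 15.4 kcal/mol: this step's correction comes to -4.2 kcal/mol. By itself the entropy term is -2.0 kcal/mol: on one molecule's way to the saddle point, translation and nearly all rotation stay as they were. In the 109 steps counted for this class the median correction is -4.0 kcal/mol, four in five from -4.7 kcal/mol to -3.1 kcal/mol; this step's correction lies inside that range. The rule to carry over: electronic barrier less 4.0 kcal/mol gives the barrier in free energy, within 0.9 kcal/mol for at least four in five counted steps. Tried on this step: 19.6 kcal/mol with 4.0 kcal/mol taken off comes to 15.6 kcal/mol; the calculation gives 15.4 kcal/mol: 0.2 kcal/mol off, inside the margin. On the same geometries the more reliable ωB97M-V/def2-TZVP gives this step an electronic barrier of 35.9 kcal/mol.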